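Notes to self, reading the structures as drawn: `COC(=O)c1ccc([N:9]([SiH3:4])[C:3](C)=[O:6])cc1>>COC(=O)c1ccc(/[N:9]=[C:3](\C)[O:6][SiH3:4])cc1`. Start at N9 in the reactant. It bears three groups: the aryl ring, the silyl group through Si4, and the acetyl carbon C3, and it carries no hydrogen. C3 bears a methyl group and O6 as its carbonyl oxygen, and its third neighbour is N9. So the reacting chain runs O6, C3, N9, with Si4 bonded at the nitrogen end. Si4 has three hydrogens besides its bond to N9. O6 has C3 as its one neighbour.

As drawn, from left to right, this step is a 1,3-shift of a silyl group from nitrogen to oxygen.

The aryl ring is a six-membered benzene ring with two groups para to each other: N9 at one position and a methyl ester group at the other. That ester has a carbonyl of its own, so the reactant holds two carbonyl groups, and the one that reacts is the acetyl one. None of the ester's bonds changes in this step. The same goes for the ring, the methyl group on C3 and the three hydrogens on Si4. Both molecules are neutral as drawn, with no formal charges anywhere.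

Now the changes. Si4-N9 breaks and Si4-O6 forms. N9-C3 rises to a double bond and C3-O6 drops to a single bond. So in the product N9 bears just the ring and C3, and O6 links C3 to Si4. No new ring appears in the drawn product.

Counted from the reactant at its lowest located minimum: electronic energies, gas phase, geometries from B3LYP-D3(BJ)/def2-SVP throughout. Between B3LYP-D3(BJ)/def2-SVP and ωB97M-V/def2-TZVP this step's barrier moves by -1.4 kcal/mol: from 11.7 kcal/mol to 10.3 kcal/mol. Among the 92 steps of its class computed alike the median move is -2.1 kcal/mol; between -3.6 kcal/mol and -1.5 kcal/mol lie eight of ten: this step lies over the upper end of that span. Add the class's median to a barrier at B3LYP-D3(BJ)/def2-SVP: in eight of ten or more of these steps the sum lay within 1.5 kcal/mol of the barrier at ωB97M-V/def2-TZVP; on a next step of the class allow for as much. This step's own sum, 9.6 kcal/mol, misses its barrier at ωB97M-V/def2-TZVP by 0.7 kcal/mol: within the allowance; that allowance is the span's longer side: a step can lie beyond the nearer end of the span and within the allowance; with nothing added the two barriers lie 1.4 kcal/mol apart; this step is one of the 92 steps counted.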